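On seeing `c1c2cnc([c:3](c2ncc1)[O-:9])C(=O)NCc1ccc(F)cc1C(NC)=O.[CH3:5][Br:7]>>c1ccc2c(n1)[c:3](c(C(=O)NCc1ccc(F)cc1C(=O)NC)nc2)[O:9][CH3:5].[Br-:7]`, the forecaster pictured O9 attacking the methyl carbon C5 from the back in a single step, with bromide leaving along the same line through a nearly planar methyl group. In kind, the step is a substitution of halide by an aryloxide. The forecaster reasoned that a simple oxide at an open methyl carbon with a good leaving group would reach the saddle point close to the energy of the separated partners. The forecaster judged this oxide to be far from simple. The forecaster thought that its charge would be spread into the fused ring system with its two ring nitrogens and toward the carbonyl of the neighbouring amide. It reasoned that the adjacent amide hydrogen would also attach itself to O9 from within the molecule and that the size of the molecule should disperse the charge further. The forecaster argued that all of this should lower the nucleophilicity of O9 and that part of the delocalization and of the internal contact would have to be given up at the transition state. It therefore expected the electronic saddle point to lie above the separated species. The forecaster assumed that bringing two molecules together at standard state would add a further cost in free energy through lost translational and rotational entropy. It concluded that these two contributions should fix the barrier. The forecaster pictured a moderately early to central transition state. It expected C5-Br7 to be clearly stretched beyond its length in the reactant and O9-C5 to stay clearly longer than in the product.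

Counting starts at the separate molecules, with gas-phase free energy (low modes treated after Grimme, 1 atm and 298 K), save where noted. Both energies and geometries were computed with OrbMol v2, which is a neural network potential. The calculation arrives at a barrier of 19.7 kcal/mol. The blind forecast of 19.0 kcal/mol for the barrier ended up 0.7 kcal/mol too low. Computed for the step as a whole is a reaction energy of 6.5 kcal/mol between the separate, relaxed molecules of the two sides. The barrier comes from one initial conformer.

Now the saddle point itself. For what comes next, GFN2-xTB gave charges and Wiberg bond orders. The calculation assigns an O9-C5 bond order of 0.33 at the saddle, a C5-Br7 bond order of 0.55 and a C3-O9 bond order of 1.45. The substrate has given up charge at the saddle point, and the bromomethane has taken up charge at the saddle point.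

C5-Br7 is the bond that breaks. The optimised structures have C5-Br7 at 1.96 Å in the path's first minimum and C5-Br7 at 2.43 Å at the transition state. The guess of 2.33 Å for C5-Br7 came out 0.10 Å too short. O9-C5 is the bond that forms. The geometries give O9-C5 measuring 1.97 Å in the transition structure and O9-C5 at 1.43 Å at the path's end. The blind forecast of 2.00 Å for O9-C5 at the transition state proved 0.03 Å too long. The potential approximates ωB97M-V in def2-TZVPD. The uphill reaction energy belongs to the gas phase, where nothing solvates the small halide ion; in a polar solvent such an alkylation as a rule runs downhill.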